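Which bonds change in the step `C1=[N:4][CH2:8][CH2:7]CO1>>C(OC[CH3:7])=[N+:4]=[CH-:8]`, and what is its barrier? C8 bears two hydrogens, H8 among them, and is bonded to N4 and to C7. C7 bears two hydrogens and is bonded to the methylene group that carries the ring oxygen. N4 is doubly bonded to the ring carbon that bears the ring oxygen and one hydrogen. In this step a carbon-hydrogen bond forms, a carbon-carbon bond breaks, a carbon-hydrogen bond breaks and a carbon-nitrogen single bond becomes a double bond; the steps of its class, steps that start from one molecule, taken from two public data sets and computed anew, all share this pattern of bonds between the same elements. The class takes in which changing bonds share an atom and leaves out all else in a structure; in size the members go up to 10 non-hydrogen atoms. The reactant is a six-membered ring of four carbons, one nitrogen and one oxygen, with one carbon-nitrogen double bond. H8 passes from C8 to C7: C8-H8 breaks and C7-H8 forms. C7-C8 breaks in the same step, and the ring opens. N4-C8 rises to a double bond. At the saddle point, three of the four named atoms form a ring and the other lies outside it. The product is an open chain in which C7 is the methyl carbon of a new ethoxy group, and that group stands on the carbon doubly bonded to N4. N4 bears a formal positive charge between two double bonds, and C8, now with one hydrogen, bears a formal negative charge. Counted from the minimum at the reactant end of the path: electronic energies, gas phase, geometries from B3LYP-D3(BJ)/def2-SVP throughout. The barrier of this step: 81.8 kcal/mol at B3LYP-D3(BJ)/def2-SVP; 89.2 kcal/mol at ωB97M-V/def2-TZVP; the move, +7.4 kcal/mol. The class's own record, 94 steps computed alike: a median move of +5.3 kcal/mol, eight of ten from +0.8 kcal/mol to +9.3 kcal/mol: this step lies inside that span. The barrier at ωB97M-V/def2-TZVP of a next step computed alike is estimated by its barrier at B3LYP-D3(BJ)/def2-SVP with the class's median added, give or take 4.5 kcal/mol: eight of ten or more of the counted steps lay inside. Left as it stands, this step's 81.8 kcal/mol at B3LYP-D3(BJ)/def2-SVP lies 7.4 kcal/mol from its barrier at ωB97M-V/def2-TZVP; with the median added the sum reads 87.1 kcal/mol and misses by 2.1 kcal/mol: within the allowance. This step belongs to the 94 steps counted.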